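The forecaster could see the two drawn structures, the list of bonds that change, the level of theory and the medium; no number of the calculation was available to it. The reactant is `C=[C:5]=[C:2]=[C:7]([NH2:8])[CH3:6]`, a chain of three cumulated double bonds whose end carbon C7 bears the amino nitrogen N8 and the methyl carbon C6. The product is `C=[C:5]=[C:2]([C-:7]=[NH2+:8])[CH3:6]`. In it the methyl group stands on C2, and C7 is drawn with a negative formal charge beside a positively charged N8. Between the two pictures C6-C2 forms and C6-C7 breaks. C2, C7 and C6 are the three reacting atoms, so the transition state holds a ring of three atoms.

The forecaster reasoned that C7 is left in the product with only the amino group and an electron pair, and it thought of this centre as an aminocarbene. In the forecaster's view the lone pair of N8 would feed the empty orbital at C7, and this donation should make the product tolerable. The forecaster judged that turning a cumulene carbon into a carbene carbon should still be costly, so the barrier was expected to stand above that of ordinary sigmatropic rearrangements. The forecaster pictured a bridged arrangement with C6 between C2 and C7, and both partial bonds were expected to be long. The forecaster argued that a costly product should make the transition state look like that product. On the lengths, the forecaster concluded that the new bond should already be the shorter of the two.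

The geometry is the place to begin. At the saddle point the calculation gives C6-C2 at 1.96 Å and C6-C7 at 1.95 Å at the transition state. For what follows, bond orders are Wiberg bond orders in the IAO basis and charges are IAO charges, at B3LYP-D3(BJ)/def2-SVP on the data set's geometries. On how far each bond has come: C6-C2 has made 45% of its change in bond order at the transition state, and C6-C7 has made 57% of its change in bond order. The calculation further gives C7-N8 with a bond order of 1.32 and C7-C2 with a bond order of 1.45. For the pair of migrating bonds, on average the two forming and breaking bonds stand at 51% of their change in bond order.

The question of height comes next, and a convention is needed for it: barriers are counted from the reactant as the data set optimised it on its own; unless something else is named they are given in electronic energy, in the gas phase, at B3LYP-D3/TZVP. The energies are the RGD1 data set's own, at B3LYP-D3/TZVP; the set assigned the saddle point to this reaction with a trained classifier and reports no path followed from it at a DFT level; bond orders and charges are ours, at B3LYP-D3(BJ)/def2-SVP on the data set's geometries. The calculation gives a barrier of 73.3 kcal/mol in electronic energy at B3LYP-D3/TZVP in the gas phase (above the reactant as the data set optimised it on its own). Between the two sides it gives a reaction energy of 26.6 kcal/mol in electronic energy at B3LYP-D3/TZVP in the gas phase (between the molecules of the two sides, each as the data set optimised it on its own). For the back reaction it gives a reverse barrier of 46.6 kcal/mol in electronic energy at B3LYP-D3/TZVP in the gas phase (above the product as the data set optimised it on its own).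

The verdicts can now be taken item by item. On the height: the blind forecast of 45.0 kcal/mol for the barrier in electronic energy at B3LYP-D3/TZVP in the gas phase (above the reactant as the data set optimised it on its own) came out 28.3 kcal/mol too low. On the position of the saddle point: the blind forecast that the transition state would be late does not hold: this is a central transition state. On the forming bond: the blind forecast of 1.82 Å for C6-C2 at the transition state came out 0.14 Å too short, which counts as a hit. On the breaking bond: the forecast of 2.05 Å for C6-C7 came out 0.10 Å too long, which counts as a hit.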